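Question: when `C=[N+]1CCC(=O)[N-]1` and `C#Cc1ncco1` combine, which of the two possible orientations has the lower barrier, and what distinguishes the two transition states?

Answer. Start from the structures as drawn. The first molecule, `O=C1CC[N+:7](=[CH2:3])[N-:8]1`, is a ring of five atoms that contains a carbonyl group and two methylene groups. Its two nitrogens are bonded to each other. N7 bears a formal positive charge and a double bond to the exocyclic methylene carbon C3, which carries only hydrogens. N8 bears a formal negative charge and stands directly next to the carbonyl carbon. In the second molecule, `c1coc([C:5]#[CH:6])n1`, a triple bond joins C5 and C6. C5 bears the oxazole ring, attached at the ring carbon between oxygen and nitrogen. C6 is the terminal carbon and carries one hydrogen. The reacting ends of the ring molecule are C3 and N8, and those of the alkyne are C5 and C6, so two pairings are open.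

The substituted carbon at carbon path pairs C3 with C5 and N8 with C6: `O=C1CC[N+:7](=[CH2:3])[N-:8]1.c1coc([C:5]#[CH:6])n1>>O=C1CC[N:7]2[CH2:3][C:5](c3ncco3)=[CH:6][N:8]12`. Its new bonds are C3-C5 and N8-C6, and its product is `O=C1CCN2CC(c3ncco3)=CN12`. The substituted carbon at nitrogen path exchanges the partners: `O=C1CC[N+:7](=[CH2:3])[N-:8]1.c1coc([C:5]#[CH:6])n1>>O=C1CC[N:7]2[CH2:3][CH:6]=[C:5](c3ncco3)[N:8]12`. There C3-C6 and N8-C5 form, and the product is `O=C1CC[N:7]2[CH2:3][CH:6]=[C:5](c3ncco3)[N:8]12`. On each path two bonds form and C3-N7 drops to a single bond, while the triple bond between C5 and C6 becomes a double bond.

The forecaster reasoned that N8 would attack the more electrophilic and more accessible terminal carbon C6. The forecaster pictured the oxazole ring on C5 stabilising an electron deficiency developing there, but mistook the sign of the charge, since nucleophilic attack on C6 would build up negative charge at C5. The forecaster argued that the opposite pairing would work against the polarisation of the alkyne and would leave the developing charge on C6 with no stabilising group. The forecaster expected that the substituted carbon at carbon path would have the lower barrier. The forecaster judged that the oxazole ring would be only a moderate director, so that the gap should be clear but not large.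

Unless something else is named, an energy here is an electronic energy at ωB97M-V/def2-TZVP on geometries from B3LYP-D3(BJ)/def2-SVP in the gas phase and a barrier is counted from the separated molecules. As to the order of the two barriers, the blind forecast that the substituted carbon at carbon path would have the lower barrier holds: the barrier in electronic energy above the separated molecules at ωB97M-V/def2-TZVP//B3LYP-D3(BJ)/def2-SVP in the gas phase on the substituted carbon at carbon path, 4.3 kcal/mol, is lower than that on the substituted carbon at nitrogen path, 7.9 kcal/mol. The blind forecast of 2.5 kcal/mol for the gap by which the substituted carbon at carbon path would lie below the other, both barriers taken in electronic energy above the separated molecules at ωB97M-V/def2-TZVP//B3LYP-D3(BJ)/def2-SVP in the gas phase, came out 1.1 kcal/mol too small, which counts as a hit.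

The substituted carbon at carbon path is favoured over the substituted carbon at nitrogen path, of the paths computed. In the calculation, the barrier in electronic energy above the separated molecules at ωB97M-V/def2-TZVP//B3LYP-D3(BJ)/def2-SVP in the gas phase of the substituted carbon at nitrogen path lies 3.6 kcal/mol above that of the substituted carbon at carbon path. Turning to the two products, the calculation reports that the reaction energy in electronic energy between the separate, relaxed molecules of the two sides at ωB97M-V/def2-TZVP//B3LYP-D3(BJ)/def2-SVP in the gas phase on the substituted carbon at nitrogen path, -59.7 kcal/mol, is higher than that on the substituted carbon at carbon path, -65.6 kcal/mol.

What remains is the character of the two transition states, and for that the new bonds must be followed one at a time. The bond orders are of Wiberg's kind, in the IAO basis, at B3LYP-D3(BJ)/def2-SVP. Along the reaction coordinate, the transition state is early in both paths.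

Take the substituted carbon at carbon path, where C3 meets C5 and N8 meets C6. C3-C5 has covered 28% of the way to its product bond order at the transition state of the substituted carbon at carbon path, and N8-C6 has covered 25% of the way to its product bond order. C3-C5 and N8-C6 are about equally far along at the transition state of the substituted carbon at carbon path.

Now take the substituted carbon at nitrogen path, where C3 meets C6 and N8 meets C5. C3-C6 has covered 38% of the way to its product bond order at the transition state of the substituted carbon at nitrogen path, and N8-C5 has covered 15% of the way to its product bond order. C3-C6 is further along than N8-C5 at the transition state of the substituted carbon at nitrogen path.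

Two questions set the saddle points side by side. How much bond change has each path made on average? The mean share of their change in bond order that the two forming bonds have made at the transition state of the substituted carbon at carbon path, 27%, and that at the transition state of the substituted carbon at nitrogen path, 26%, are about the same. And the synchronicity of each transition state? The synchronicity at the transition state of the substituted carbon at nitrogen path, 0.57, is smaller than that at the transition state of the substituted carbon at carbon path, 0.94.

One last comparison of barriers remains. The barrier in electronic energy above the separated molecules at B3LYP-D3(BJ)/def2-SVP in the gas phase on the substituted carbon at nitrogen path, 2.1 kcal/mol, is higher than that on the substituted carbon at carbon path, 0.5 kcal/mol.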